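The groups on and next to the reacting atoms can be read off the reaction as drawn: `O=[C:3]=[CH:4]/[CH:1]=[C:5](/c1ccc(C(F)(F)F)cc1)[CH:7]=[CH2:9]>>O=[C:3]1[CH2:9][CH:7]=[C:5](c2ccc(C(F)(F)F)cc2)[CH:1]=[CH:4]1`.

As drawn, from left to right, this step is a six-electron ring closure of a dienylketene to a cyclohexa-2,4-dienone.

What stands at the two ends of the reactant? The reactant `[CH2:9]=[CH:7]/[C:5](=[CH:1]\[CH:4]=[C:3]=O)c1ccc(C(F)(F)F)cc1` is an open chain of six carbon atoms, running C3, C4, C1, C5, C7, C9. At one end lies the ketene unit: C3 carries the oxygen by a double bond, is joined to C4 by a second double bond and bears no hydrogen. At the other end lies a vinyl group, made up of C7 and C9, and C9 is a methylene end with two hydrogens.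

What sits along the chain between these ends? C4, C1 and C7 each bear one hydrogen. C5 is the one carbon of the chain with a substituent: a phenyl ring, which has a trifluoromethyl group para to its link with C5. The phenyl ring and the trifluoromethyl group have no bond on the list of changes.

Which atoms are joined that were apart? The two ends of the chain are: C3-C9 is the new bond. It is the one bond that forms as drawn, and no bond breaks.

What becomes of the double bonds of the chain? C3-C4 drops to a single bond, C1-C5 drops to a single bond, and C7-C9 drops to a single bond. C4-C1 rises to a double bond, and C5-C7 rises to a double bond.

What is new in the product? The product `O=[C:3]1[CH:4]=[CH:1][C:5](c2ccc(C(F)(F)F)cc2)=[CH:7][CH2:9]1` has a six-membered carbon ring, closed by C3-C9. C3 is now a ring ketone carbon, and C9 is a ring methylene.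

In this class one molecule passes through the saddle point; level, geometries and harmonic frequencies: B3LYP-D3(BJ)/def2-SVP; an ideal gas, 298.15 K, 1 atm; barriers count from the minimum at the reactant end of the path.

The Gibbs free energy of activation is the electronic barrier plus the changes in zero-point energy and thermal enthalpy, plus the entropy term, which is minus the temperature times the change in entropy.

In electronic energy 6.9 kcal/mol, in free energy 7.9 kcal/mol: this reaction's correction comes to +1.0 kcal/mol.

By itself the entropy term is +1.9 kcal/mol: on one molecule's way to the saddle point, translation and nearly all rotation stay as they were.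

53 reactions of the class are counted: their median correction is +1.0 kcal/mol, and four of five run from +0.6 kcal/mol to +1.2 kcal/mol; here it lies inside that range.

A margin of 0.4 kcal/mol around the electronic barrier plus 1.0 kcal/mol took in at least four in five of these reactions: keep it for a further reaction.

Here: 7.9 kcal/mol by the sum, 7.9 kcal/mol by the calculation: 0.0 kcal/mol apart, inside the margin.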